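Which bonds have to be made and broken when this ketene takes up formaldehyde, `C[C:6](=[O:10])[C:9](c1ccccn1)=[C:1]=[O:3].[CH2:2]=[O:7]>>C[C:6]1=[C:9](c2ccccn2)[C:1](=[O:3])[O:7][CH2:2][O:10]1`?

The step drawn here, read from left to right, is a [4+2] cycloaddition of an alpha-oxoketene with a carbonyl compound to a 1,3-dioxin-4-one.

Two bonds have to be made, O10-C2 and C1-O7, and no atom leaves: every atom of both reactants stands in the product. Three double bonds each give up their second bond. In the acetyl group of the ketene, O10-C6 drops to a single bond. In the ketene unit, C9-C1 drops to a single bond. In formaldehyde, C2-O7 drops to a single bond. One bond runs the other way: C6-C9, a single bond in the reactant, rises to a double bond.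

Now look at what each reacting atom carries as drawn. C6 is the carbonyl carbon of the acetyl group, and it bears a methyl group, O10 and C9. C9 bears C6, C1 and a pyridine ring, attached through the ring carbon next to the ring nitrogen. C1 is the central ketene carbon, doubly bonded to C9 and to O3. Formaldehyde carries two hydrogens on C2, and O7 is its oxygen. The reacting chain of the ketene runs O10, C6, C9, C1, and formaldehyde bridges its two ends, C2 going to O10 and O7 going to C1.

The two new bonds close one new ring of six atoms. In it, C2 is a methylene carbon between O7 and O10, C1 is an ester carbon bearing O3 as its carbonyl oxygen, and the methyl group and the pyridine ring stand on the two ends of the new C6-C9 double bond.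

B3LYP-D3(BJ)/def2-SVP, gas phase, for energies, geometries and harmonic frequencies alike; in this class two molecules meet at the saddle point, and both barriers count from the separated molecules.

Added here is the change in zero-point energy, the energy that a molecule's vibrations keep even at absolute zero.

4.7 kcal/mol in electronic energy, 6.8 kcal/mol with zero-point energy: a correction of +2.1 kcal/mol.

66 reactions of the class are counted: their median correction is +1.8 kcal/mol, and four of five run from +1.4 kcal/mol to +2.2 kcal/mol.

For a further reaction of the class: its electronic barrier plus 1.8 kcal/mol, margin 0.4 kcal/mol: enough in at least four of five counted reactions.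

This reaction's own sum, 6.5 kcal/mol, misses the computed 6.8 kcal/mol by 0.3 kcal/mol: inside the margin.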